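I start from the drawing: `CC(C)/[CH:5]=[S+:9]/[O-:6].C[C:1](C(=O)C(F)(F)F)=[CH2:2]>>CC(C)[C@@H:5]1[S:9][O:6][CH2:2][C@@:1]1(C)C(=O)C(F)(F)F`. C5 carries an isopropyl group and one hydrogen, and it is double-bonded to S9, which carries O6. C1 carries a methyl group and a trifluoroacetyl group. C2 is a bare methylene end. Two bonds form: C5-C1 and O6-C2. C5-S9 drops to a single bond. C1-C2 drops to a single bond. A five-membered ring closes, running through C5, S9, O6, C2 and C1.

The step drawn here, read from left to right, is a 1,3-dipolar cycloaddition of a sulfine (a thiocarbonyl oxide) to an alkene.

The path is exo, with the trifluoroacetyl carbonyl group s-trans to the C1-C2 double bond. What would the barrier be? The forecaster reasoned that the frontier orbitals were reasonably matched, with C5 as the nucleophilic end of the dipole and a withdrawing trifluoroacetyl group on the alkene. The forecaster expected a cost at C1 from creating a fully substituted carbon. It expected the isopropyl group on C5 to press against that carbon. The forecaster thought the acyl group poorly placed to pass its activation into the forming C5-C1 bond. And the reaction energy? The forecaster expected two new sigma bonds and a new ring to bring a strong gain. It expected the weak sulfur-oxygen bond, the quaternary centre and the lost charge separation of the sulfine to temper that gain.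

Now I need an energy. The level is ωB97M-V/def2-TZVP//B3LYP-D3(BJ)/def2-SVP in the gas phase and the energies are given in electronic energy, unless something else is named; a barrier is counted from the separated molecules. The calculation gives the step a barrier of 14.9 kcal/mol in electronic energy above the separated molecules at ωB97M-V/def2-TZVP//B3LYP-D3(BJ)/def2-SVP in the gas phase. Concerning the climb, the blind forecast of 19.0 kcal/mol for the barrier in electronic energy above the separated molecules at ωB97M-V/def2-TZVP//B3LYP-D3(BJ)/def2-SVP in the gas phase was 4.1 kcal/mol too high.

I go through the kinds of energy one at a time. With zero-point energy I reach a barrier of 16.3 kcal/mol in electronic energy with zero-point energy above the separated molecules at ωB97M-V/def2-TZVP//B3LYP-D3(BJ)/def2-SVP in the gas phase. Enthalpy comes next, with a barrier of 15.7 kcal/mol in enthalpy above the separated molecules at ωB97M-V/def2-TZVP//B3LYP-D3(BJ)/def2-SVP in the gas phase. Now free energy. Going from electronic energy to free energy (harmonic, 1 atm) at B3LYP-D3(BJ)/def2-SVP in the gas phase raises the barrier, counted from the separated molecules, by 15.1 kcal/mol. At the composite level I write down a barrier of 30.0 kcal/mol in free energy (harmonic, 1 atm) above the separated molecules at ωB97M-V/def2-TZVP//B3LYP-D3(BJ)/def2-SVP in the gas phase.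

The treatment of low modes after Grimme gives each vibration an entropy between that of a harmonic oscillator and that of a free rotor, the softer the vibration the closer to the rotor, while zero-point energy and enthalpy stay harmonic. With it I get a barrier of 30.7 kcal/mol in free energy (low modes after Grimme, 1 atm) above the separated molecules at ωB97M-V/def2-TZVP//B3LYP-D3(BJ)/def2-SVP in the gas phase. Changing the standard state, I arrive at a barrier of 28.1 kcal/mol in free energy (harmonic, 1 M) above the separated molecules at ωB97M-V/def2-TZVP//B3LYP-D3(BJ)/def2-SVP in the gas phase. The low-mode treatment in that standard state gives a barrier of 28.8 kcal/mol in free energy (low modes after Grimme, 1 M) above the separated molecules at ωB97M-V/def2-TZVP//B3LYP-D3(BJ)/def2-SVP in the gas phase.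

Where does the step lead? The path ends with a -20.7 kcal/mol reaction energy in electronic energy between the minima at the two ends of the path at ωB97M-V/def2-TZVP//B3LYP-D3(BJ)/def2-SVP in the gas phase. The geometry level gives a -24.0 kcal/mol reaction energy in electronic energy between the minima at the two ends of the path at B3LYP-D3(BJ)/def2-SVP in the gas phase. The relaxed molecules show a -30.6 kcal/mol reaction energy in electronic energy between the separate, relaxed molecules of the two sides at ωB97M-V/def2-TZVP//B3LYP-D3(BJ)/def2-SVP in the gas phase. The blind forecast of -32.0 kcal/mol for the reaction energy in electronic energy between the separate, relaxed molecules of the two sides at ωB97M-V/def2-TZVP//B3LYP-D3(BJ)/def2-SVP in the gas phase was 1.4 kcal/mol too low, which counts as a hit.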